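`CC[N+:4]#[C-:1].CS[c:6]1[n:8][n:7][c:10](SC)[n:9][n:2]1`

Bonds to make: C1-C6 and C1-C10, in the reaction `CC[N+:4]#[C-:1].CS[c:6]1[n:8][n:7][c:10](SC)[n:9][n:2]1>>CC/[N:4]=[C:1]1\[C@:6]2(SC)[N:8]=[N:7][C@@:10]1(SC)[N:9]=[N:2]2`. Nothing in this drawing breaks outright. C1 is the isocyanide carbon, and both new bonds start from it. C1-N4 is drawn triple on the left and double on the right. Around the ring, C6-N2, C6-N8, N9-C10 and C10-N7 each drop to a single bond, while N2-N9 and N7-N8 each rise to a double bond.

As drawn, from left to right, this step is a [4+1] cycloaddition of an isocyanide to a 1,2,4,5-tetrazine.

Reading the structures: C6 and C10 stand opposite each other in the six-membered ring of `CSc1nnc(SC)nn1`, and each carries a methylthio group. In `CCN=C1[C@]2(SC)N=N[C@@]1(SC)N=N2` both of them are joined to C1, which bridges the old ring. N4 keeps its ethyl group and stays attached to C1 as an exocyclic imine nitrogen.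

Now the method side, for my own reference. The saddle point was found at B3LYP-D3(BJ)/def2-SVP, and the minima on both sides were optimised there too. Every other level here is a single point on those structures. Two things to pin down for this one saddle point: how high is the barrier, and how far does that number differ at M06-2X/6-31G(d) and at ωB97M-V/def2-TZVP? And where do the two sides of the step stand against each other at each level?

The setting, unless another is named: electronic energy, B3LYP-D3(BJ)/def2-SVP, the gas phase, with a barrier measured from the separated molecules.

Shifts go down in my notes ahead of the barrier heights. Going from B3LYP-D3(BJ)/def2-SVP to M06-2X/6-31G(d)//B3LYP-D3(BJ)/def2-SVP, in electronic energy in the gas phase, moves the barrier, counted from the separated molecules, by 0.3 kcal/mol: the two values count as about the same. For the second single point, going from B3LYP-D3(BJ)/def2-SVP to ωB97M-V/def2-TZVP//B3LYP-D3(BJ)/def2-SVP, in electronic energy in the gas phase, raises the barrier, counted from the separated molecules, by 3.3 kcal/mol.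

For the barrier heights themselves, in that same order of levels, one set of structures, the saddle point and the minima on both sides as optimised at B3LYP-D3(BJ)/def2-SVP, gives a barrier in electronic energy above the separated molecules in the gas phase of 16.0 kcal/mol at B3LYP-D3(BJ)/def2-SVP, 15.7 kcal/mol at M06-2X/6-31G(d) and 19.3 kcal/mol at ωB97M-V/def2-TZVP.

That leaves the two ends of the step, `[C-]#[N+]CC` with `CSc1nnc(SC)nn1` on one side and `CCN=C1[C@]2(SC)N=N[C@@]1(SC)N=N2` on the other. What separates them at each level? The geometry's own level comes first, and the calculation has a reaction energy that comes to 1.4 kcal/mol in electronic energy between the separate, relaxed molecules of the two sides at B3LYP-D3(BJ)/def2-SVP in the gas phase. Next comes a reaction energy that comes to -2.7 kcal/mol in electronic energy between the separate, relaxed molecules of the two sides at M06-2X/6-31G(d)//B3LYP-D3(BJ)/def2-SVP in the gas phase. The third entry in my notes is a reaction energy that comes to -1.1 kcal/mol in electronic energy between the separate, relaxed molecules of the two sides at ωB97M-V/def2-TZVP//B3LYP-D3(BJ)/def2-SVP in the gas phase.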